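Start with what sits on the reacting atoms in the drawn reaction: `CC(=O)N(C)[C:9]#[C:5][CH2:8][O:6][CH:7]=[CH2:2]>>CC(=O)N(C)[C:9]([CH2:2][CH:7]=[O:6])=[C:5]=[CH2:8]`. As drawn, from left to right, this step is a propargyl Claisen-type [3,3]-sigmatropic rearrangement to an allene. The reactant `[CH2:2]=[CH:7][O:6][CH2:8][C:5]#[C:9]N(C)C(C)=O` is an open chain with a carbon-carbon triple bond, C9-C5, in its middle. C9 is the end of that triple bond that carries the nitrogen, and the nitrogen bears a methyl group and an acetyl group. C5 is the other end, and it carries the methylene carbon C8. C8 has two hydrogens and is joined to O6, the ether oxygen. On the far side of O6 stands a vinyl group: C7, with one hydrogen, is double-bonded to the terminal methylene carbon C2. The two carbons that have to meet are C2, at the vinyl end of the chain, and C9, the alkyne carbon with the nitrogen on it.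

One new bond forms, C2-C9, and one breaks, O6-C8. Four further bonds change in the same step. C7-O6 rises to a double bond, and C8-C5 rises to a double bond as well. C2-C7 drops to a single bond, and C5-C9 drops from a triple to a double bond. At the saddle point the reacting atoms C2, C7, O6, C8, C5 and C9 form a ring of six atoms. The methyl and acetyl groups on the nitrogen appear in none of these bond changes.

What is new in the product `[CH2:8]=[C:5]=[C:9]([CH2:2][CH:7]=[O:6])N(C)C(C)=O` is an allene running through C9, C5 and C8, with two hydrogens on C8. C9 now bears the nitrogen and a side chain ending in an aldehyde, made from C2, C7 and O6.

Counted from the reactant at its lowest located minimum; in this class one molecule passes through the saddle point; all at B3LYP-D3(BJ)/def2-SVP, geometries and harmonic frequencies too, as an ideal gas at 298.15 K and 1 atm. The Gibbs free energy of activation is the electronic barrier plus the changes in zero-point energy and thermal enthalpy, plus the entropy term, which is minus the temperature times the change in entropy. The barrier goes from 26.5 kcal/mol in electronic energy to 26.0 kcal/mol in free energy: by -0.5 kcal/mol. In the 177 reactions counted for this class the median correction is -0.6 kcal/mol, four in five from -1.4 kcal/mol to +0.5 kcal/mol; here it lies inside that range. What to try on a further reaction of the class: take off 0.6 kcal/mol, allow a margin of 1.1 kcal/mol; at least four cases in five stayed inside that. Here: 25.9 kcal/mol with the median correction, 26.0 kcal/mol by the calculation: 0.1 kcal/mol apart, inside the margin.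

How often such an estimate holds was counted on some computed cases of the class; for further cases it may hold less often.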